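What happens, bond by bond, in the step `C[N:2]=[CH2:5].C[C:1](=[NH:3])[CH3:6]>>C[N:2]([CH3:5])[CH3:6].C[C:1]#[N:3]`?

Start with what the drawing shows. Partner A is `C[C:1]([CH3:6])=[NH:3]`, which bears C1, N3, C6 and H3, and partner B is `[CH2:5]=[N:2]C`, which bears N2 and C5. In partner A, C1 carries two methyl groups, one of them C6, and a double bond to N3, and H3 sits on N3. In partner B, N2 carries a methyl group and a double bond to C5, which is a methylene end. Two bonds must form, C5-H3 and N2-C6, and two must break, N3-H3 and C6-C1. C1-N3 rises to a triple bond and C5-N2 drops to a single bond. H3 moves from N3 to C5, and the methyl group C6 moves from C1 to N2. The products are `CN(C)C` and `CC#N`. The reacting atoms form a ring of six atoms at the transition state.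

From the structures one would expect the migrating methyl group to be the awkward part. The forecaster reasoned that a saturated carbon would have to pass between two heavy atoms on long, weak partial bonds. It thought that hydrogen transfer alone would be cheap and that the carbon transfer would dominate the barrier. The forecaster concluded that the barrier would stand clearly above those of ordinary cyclic hydrogen transfers. The forecaster expected N2-C6 to be slightly shorter than C6-C1 at the transition state. It reasoned that the hydrogen transfer and the growing triple bond would pull electron density toward N3 and away from C6-C1. The methyl group should then largely leave C1 before it is well attached to N2, with C6-C1 further along than N2-C6.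

Now to the calculation. Partner A starts with N3-H3 at 1.03 Å at the reactant end of the path and C6-C1 at 1.51 Å. The optimised transition state has C5-H3 at 1.22 Å and N2-C6 at 2.13 Å and N3-H3 at 1.48 Å and C6-C1 at 2.06 Å at the transition state. The guess that N2-C6 would be slightly shorter than C6-C1 did not hold. About the new bond to the methyl carbon, the forecast of 2.15 Å for N2-C6 came out 0.02 Å too long, which counts as a hit. The forecast of 2.20 Å for C6-C1 came out 0.14 Å too long, which counts as a hit.

How far has each bond come? Bond orders are Wiberg bond orders in the IAO basis and charges are IAO charges, at B3LYP-D3(BJ)/def2-SVP. N2-C6 has made 46% of its change in bond order at the transition state, and C6-C1 has made 55% of its change in bond order. The blind forecast that C6-C1 would be further along than N2-C6 at the transition state has the numbers leaning in its favour: they put C6-C1 ahead, though not by enough on every measure for a firm call.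

Now the hydrogen. N3-H3 has made 68% of its change in bond order at the transition state, and C5-H3 has made 65% of its change in bond order. N3-H3 and C5-H3 are about equally far along at the transition state, and at the transition state, N3-H3 is further along than N2-C6. On average the four forming and breaking bonds stand at 58% of their change in bond order at the transition state, and the saddle point is central. Along the path the bonds change in one stage.

What moves at the saddle point itself? The calculation has a single imaginary frequency of 932i cm-1, and of the stretching of the four forming and breaking bonds in the imaginary mode, N3-H3 makes up 53%.

Which partner gives electrons? Partner A has given up 0.11 e of charge at the transition state, and partner B has taken up 0.11 e of charge at the transition state. The frontier orbitals stand beside this charge flow: the gap from the HOMO of partner A to the LUMO of partner B at B3LYP-D3(BJ)/def2-SVP, 6.6 eV, is smaller than the gap from the HOMO of partner B to the LUMO of partner A at B3LYP-D3(BJ)/def2-SVP, 7.1 eV.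

How high is the pass? Energies are given in electronic energy at M06-2X/def2-TZVP//B3LYP-D3(BJ)/def2-SVP in the gas phase, unless something else is named, and a barrier is counted from the separated molecules. The calculation gives a barrier of 96.3 kcal/mol in electronic energy above the separated molecules at M06-2X/def2-TZVP//B3LYP-D3(BJ)/def2-SVP in the gas phase. The blind forecast of 58.0 kcal/mol for the barrier in electronic energy above the separated molecules at M06-2X/def2-TZVP//B3LYP-D3(BJ)/def2-SVP in the gas phase came out 38.3 kcal/mol too low. The step closes with a reaction energy in electronic energy between the separate, relaxed molecules of the two sides at M06-2X/def2-TZVP//B3LYP-D3(BJ)/def2-SVP in the gas phase that comes to -9.2 kcal/mol.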